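How much does the barrier of this step depend on the calculation behind it?

Start with the reaction as drawn, `CC[C:7]#[C:5][CH2:6][O:1][S:3]CC(C)(C)C>>CC[C:7](=[C:5]=[CH2:6])[S@@:3](CC(C)(C)C)=[O:1]`, and look at what sits on the reacting atoms. C7 is an alkyne carbon and carries an ethyl group. Its partner in the triple bond, C5, carries the methylene carbon C6. C6 bears two hydrogens and is bonded to O1, and O1 is bonded to S3. Sulfur in the reactant bears two groups: O1 and a neopentyl group, attached through its methylene carbon. The tert-butyl part of that group stands one carbon away from S3.

As drawn, from left to right, this step is a [2,3]-sigmatropic rearrangement of a propargylic sulfenate to an allenyl sulfoxide.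

Now take the changes one at a time. The reactant is an open chain, and the five reacting atoms lie in a row: C7, C5, C6, O1 and S3. The two ends of that row are C7 and S3, and C7-S3 is the new bond. C6-O1 breaks, and this parts the methylene carbon from oxygen. So one bond forms and one breaks. The other three bonds of the row change their order. C5-C6 rises to a double bond. O1-S3 rises to a double bond. C7-C5, a triple bond in the reactant, is a double bond in the product. At the saddle point the reacting atoms form a ring of five atoms.

New in the product is the allene unit, with C5 between its two double bonds and C6 as a terminal methylene end. C7 now bears the ethyl group and S3. S3 now bears C7, the neopentyl group and O1, and it is drawn as a stereocentre of one configuration.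

Both barriers are electronic energies in the gas phase, counted from the reactant at its lowest located minimum, on geometries from B3LYP-D3(BJ)/def2-SVP. This step's barrier is 26.1 kcal/mol at M06-2X/def2-TZVP and 23.9 kcal/mol at ωB97M-V/def2-TZVP: it moves by -2.2 kcal/mol. The 42 steps of its class computed alike show -1.7 kcal/mol in the median for that change, eight of ten between -2.4 kcal/mol and -1.3 kcal/mol: this step lies inside that span. The barrier at M06-2X/def2-TZVP with the class's median added came within 0.7 kcal/mol of the barrier at ωB97M-V/def2-TZVP in eight of ten or more of these steps: allow for as much on a next step of the class. On this step itself 26.1 kcal/mol with the median added gives 24.4 kcal/mol, 0.5 kcal/mol from the 23.9 kcal/mol at ωB97M-V/def2-TZVP: within that allowance; without the median added the miss is 2.2 kcal/mol; this step is one of the 42 steps counted.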